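What stands on the atoms that react? The reaction as drawn is `CCC[C:6]#[N+:9][S-:2].c1cc([CH:5]=[CH2:3])cs1>>CCC[C:6]1=[N:9][S:2][CH2:3][C@@H:5]1c1ccsc1`. The nitrile sulfide `CCC[C:6]#[N+:9][S-:2]` is a chain of three atoms, C6, N9 and S2. C6 carries the propyl group and is joined to N9 by a triple bond. N9 bears a formal positive charge, and S2, bonded to N9 alone, bears a formal negative charge. The other partner, `[CH2:3]=[CH:5]c1ccsc1`, is a thiophene with a vinyl group on one ring carbon. C5 is the inner carbon of that vinyl group and carries the thiophene ring, whose sulfur lies one ring carbon away from the point of attachment. C3 is the terminal methylene carbon, with hydrogens as its only substituents.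

Which end of the chain meets which end of the vinyl group? The product `CCC[C:6]1=[N:9][S:2][CH2:3][C@@H:5]1c1ccsc1` settles this. Its new ring has five members: C6, N9, S2, C3 and C5. C6 is bonded to C5, the carbon with the thiophene on it, and S2 is bonded to C3, the methylene carbon. The propyl group stays on C6, and C5 is a stereocentre as drawn.

What happens to the rest of the bonding? Two bonds form in this one step, and none breaks. N9 and S2 stay bonded to each other, and the formal charges of the drawn reactant are gone from the product. The thiophene ring and the propyl group come through unchanged.

How high is the saddle point on the way to this ring?

Energies are electronic, at B3LYP-D3(BJ)/def2-SVP; the barrier is counted from the complex of the two partners; each number in a solvent rests on single points at the gas-phase geometries and is set against the gas phase; 0.5 kcal/mol or less counts as about the same. The calculation gives this step a barrier of 12.8 kcal/mol in the gas phase. In acetonitrile the conductor-like model raises the barrier by 1.7 kcal/mol and SMD raises it by 1.6 kcal/mol. In toluene the conductor-like model raises the barrier by 0.8 kcal/mol and SMD raises it by 1.0 kcal/mol. Of the two solvents in the conductor-like model, acetonitrile gives the higher barrier, by 0.9 kcal/mol.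

What of the charge on the atoms whose bonds change?

Charges are IAO charges. The labelled atoms are C6, N9 and S2 of the nitrile sulfide chain and C5 and C3 of the vinyl group; C6-C5 forms, S2-C3 forms, C6-N9 drops to a double bond and C5-C3 drops to a single bond. The labelled atoms bear about as much charge, whatever its sign, at the transition state as at the reactant end of the path. Of every 100 steps computed alike whose labelled atoms bear about as much charge, signs aside, at the transition state, acetonitrile in the conductor-like model lowers the barrier in 47, leaves it about the same in 35 and raises it in 18: this step is one of the 18 with the higher barrier; in SMD acetonitrile raises this step's barrier.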